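`C[CH:8]=[O:4]` and `C/[CH:11]=[C:10](/C)N` are the starting molecules of the first reaction. `[H]/N=C/C(C)(C)/[C:9](C)=[O+:6]\[O-:3]` is the starting molecule of the second reaction.

One partner in the pair is an aldehyde. C8 carries a methyl group and a hydrogen, and it is double-bonded to O4. O4 has no other bond and carries no formal charge.

The other partner is an enamine, an alkene with an amino group attached directly to one of its carbons. C10 carries the amino group and a methyl group. C11 carries a methyl group and a hydrogen. A double bond joins C10 and C11.

The molecule of the second reaction is a carbonyl oxide. C9 carries a methyl group and a quaternary carbon, and it is double-bonded to O6. O6 carries a formal positive charge and is bonded in turn to O3, which carries a formal negative charge. The molecule as a whole is neutral. The quaternary carbon bears two methyl groups and an imine group: a carbon with one hydrogen, double-bonded to a nitrogen that also has one hydrogen.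

The aldehyde and the enamine end as `C[C@@H:8]1[O:4][C@:10](C)(N)[C@@H:11]1C`. Two bonds form. C11-C8 forms between the alkene carbon that carries the hydrogen and the carbon of the aldehyde. C10-O4 forms between the alkene carbon that carries the amino group and the aldehyde oxygen. C10-C11 drops to a single bond. C8-O4 drops to a single bond. No bond breaks as drawn, and every atom of the two partners is present in the product. At the transition state the reacting atoms form a ring of four atoms.

What is new in the product is an oxetane, a saturated ring of three carbons and one oxygen. O4 ends with two single bonds, one to C8 and one to C10. C8 ends bonded to O4, C11, its methyl group and its hydrogen. C11 ends bonded to C8, C10, its methyl group and its hydrogen. C10 ends bonded to O4, C11, its methyl group and the amino group, so one ring carbon holds both oxygen and nitrogen. All three ring carbons have a defined configuration in the drawing.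

The carbonyl oxide ends as `[H]/N=C/C(C)(C)[C:9]1(C)[O:3][O:6]1`. One bond forms: C9-O3. C9-O6 drops to a single bond. The two oxygens stay bonded to each other, by a single bond in both drawings, and no bond breaks. So C9, O3 and O6 close a ring of three atoms, a dioxirane. C9 ends with four single bonds: to O3, to O6, to its methyl group and to the quaternary carbon. Both formal charges are gone from the product. The imine group is unchanged and stays outside the ring, along with the two methyl groups beside it.

Now the two drawings side by side. Each reaction ends in one product with a small ring that holds oxygen. The ring of the first reaction has four atoms, one of them oxygen. The ring of the second has three atoms, two of them oxygen and bonded to each other. The first reaction makes a new carbon-carbon bond and a new carbon-oxygen bond, while the second makes a new carbon-oxygen bond alone. Formal charges appear in the starting drawing of the second reaction and nowhere in the first. Nitrogen stands in both products, as an amino group on a ring carbon in the one and as an imine group outside the ring in the other.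

Going by what enters each drawing, the first reaction starts from two molecules, the second reaction from one; in neither is a hydrogen among the atoms whose bonds form or break.

The level is ωB97M-V/def2-TZVP on geometries from B3LYP-D3(BJ)/def2-SVP in the gas phase throughout; the first reaction's barriers are counted from the separated molecules, the second's from the minimum at the reactant end of the path. Temperature 298.15 K; zero-point and thermal terms from a frequency calculation at B3LYP-D3(BJ)/def2-SVP.

The first reaction's barrier in kcal/mol: electronic energy 25.9; with zero-point energy 28.2; enthalpy 26.9; free energy (harmonic, 1 atm) 41.5; free energy (low modes after Grimme, 1 M) 39.6.

The second reaction's barrier in kcal/mol: electronic energy 18.1; with zero-point energy 16.8; enthalpy 16.6; free energy (harmonic, 1 atm) 16.7; free energy (low modes after Grimme, 1 M) 16.8.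

From 1 atm to 1 M: the first reaction's free-energy barrier, in which two molecules become one saddle point, falls by 1.9 kcal/mol at 298.15 K (RT ln 24.46); the second reaction's, in which one species goes in, stays as it is. What is left of the last step once the standard state is set aside, 0.0 in the first reaction and +0.1 kcal/mol in the second, is the low modes' treatment after Grimme.

Two new bonds in the four-membered ring stand against one new bond in the three-membered ring, and for these two drawings with zero-point energy the second reaction's barrier changes by -1.3 and the first reaction's by +2.3 kcal/mol: the lower step, by 3.6 kcal/mol, is the second reaction's.

Beside the carbonyl oxide stands the aldehyde with its enamine partner, and in electronic energy the first reaction's barrier is the higher by 7.8 kcal/mol, in free energy (low modes after Grimme, 1 M) by 22.8 kcal/mol: the gap has grown by 15.0 kcal/mol. The aldehyde and the enamine end as one ring, and the carbonyl oxide ends as one ring too. The gap between the two barriers, the first reaction's less the second's, is +7.8 kcal/mol in electronic energy and +22.8 kcal/mol in free energy (low modes after Grimme, 1 M): a change by +15.0 kcal/mol, made up of +3.6 from zero-point energy, -1.1 from the step to enthalpy, +14.5 from the step to free energy and -2.0 kcal/mol from the last step. No step moves the gap as far as the step to free energy; the parts of the step to free energy and of the last step have opposite signs.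

Turning to the aldehyde with its enamine and to the carbonyl oxide, going from enthalpy to free energy (harmonic, 1 atm) moves the first reaction's barrier by +14.6 and the second reaction's by +0.1 kcal/mol: the first reaction's step is the higher by 14.5 kcal/mol.

Two molecules are one structure at the saddle point of the aldehyde and the enamine. The first reaction's step from enthalpy to free energy (harmonic, 1 atm), +14.6 kcal/mol, by its parts: +10.7 from translation, +5.7 from rotation, -1.8 kcal/mol from vibrations.

The carbonyl oxide is one molecule at the start and still one structure at its saddle point. Of the second reaction's step of +0.1 kcal/mol from enthalpy to free energy (harmonic, 1 atm), translation gives 0.0, rotation 0.0, the vibrations +0.1 kcal/mol.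

With the pair of partners and the single molecule in view, of the two steps from enthalpy to free energy, the motion of whole molecules (translation and rotation) gives +16.4 in the first reaction and 0.0 kcal/mol in the second reaction: in the first reaction the vibrations give back a part of what the lost motion costs.

For these two ring closures, the step from enthalpy to free energy is the higher for the reaction from two molecules, as in 100 of 100 pairs of this kind. Two molecules that move and turn freely become one structure at the saddle point; motions of whole molecules become vibrations, entropy is lost, and at 298.15 K that loss raises the free-energy barrier.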